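Which bonds are made and broken in `Brc1ccc([CH2:7][OH:9])cc1.C[CH:1]=[O:8]>>Brc1ccc([CH:7]=[O:9])cc1.C[CH2:1][OH:8]`, and how high is the barrier of this step?

H7-C1 and H9-O8 have to be made; H7-C7 and O9-H9 have to be broken. As drawn, from left to right, this step is an uncatalysed transfer of two hydrogens from an alcohol to a carbonyl group.

The alcohol is `[OH:9][CH2:7]c1ccc(Br)cc1`, a benzene ring of six carbons that carries bromine on one carbon and the methylene carbon C7 on the carbon opposite. C7 bears two hydrogens, one of them H7, and the oxygen O9, and O9 bears H9 as a hydroxyl group. The carbonyl partner is acetaldehyde, `C[CH:1]=[O:8]`. Its carbon C1 bears a methyl group and one hydrogen and is doubly bonded to O8. Both molecules are neutral, and no atom on either side of the reaction carries a formal charge.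

The two hydrogens that are transferred sit on neighbouring atoms of the alcohol, C7 and O9, which are bonded to each other. They arrive on the two atoms of the carbonyl group, C1 and O8. H7 passes from carbon to carbon: H7-C7 breaks and H7-C1 forms. H9 passes from oxygen to oxygen: O9-H9 breaks and H9-O8 forms. C7-O9 rises to a double bond and C1-O8 drops to a single bond. No carbon-carbon bond is made or broken, and the bromine, the ring, the methyl group and the other hydrogen on C7 stay bonded as drawn.

New in the products are an aldehyde group on the ring, in `[O:9]=[CH:7]c1ccc(Br)cc1`, and a hydroxyl group on C1, in ethanol, `C[CH2:1][OH:8]`, where C1 now bears the former H7 as well.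

B3LYP-D3(BJ)/def2-SVP for energies, geometries and harmonic frequencies alike, ideal gases at 298.15 K and 1 atm each; in this class two molecules meet at the saddle point, and barriers count from the separated molecules. A Gibbs free energy of activation adds to the electronic barrier the changes in zero-point energy, thermal enthalpy and, times minus the temperature, entropy. In electronic energy 17.4 kcal/mol, in free energy 27.0 kcal/mol: this reaction's correction comes to +9.6 kcal/mol. Two molecules become one unit at the saddle point, so free motion turns into vibration: the entropy term alone comes to +13.1 kcal/mol. In the 91 reactions counted for this class the median correction is +9.7 kcal/mol, four in five from +8.9 kcal/mol to +10.4 kcal/mol; here it lies inside that range. Adding 9.7 kcal/mol to the electronic barrier of each of these reactions gave the one in free energy to within 0.8 kcal/mol in at least four cases in five: the margin to keep. Here: 17.4 kcal/mol plus 9.7 kcal/mol makes 27.1 kcal/mol, against 27.0 kcal/mol computed: 0.1 kcal/mol apart, inside the margin. B3LYP-D3(BJ)/def2-SVP puts this step's electronic barrier too low: on the same geometries ωB97M-V/def2-TZVP gives 26.7 kcal/mol.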